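Look at `[H]/N=[CH:6]\[O:8][NH:7]O` next to `[H]/N=[CH:6]\[N@@H+:7](O)[O-:8]` and put yourself in the place of somebody who has only these two drawings. The forecaster thought at once of a shift between neighbours, with the carbon C6 expected to pass from O8 to the adjacent N7. You can read the bookkeeping off the structures yourself. C6-O8 breaks. N7-C6 forms. Nothing leaves the molecule, no proton moves, and in the product N7 is drawn with a positive formal charge and O8 with a negative one.

How did the reasoning go on from there? The forecaster reasoned that a carbon bridging both partners in a ring of three atoms should be costly for a neutral closed-shell molecule. It reasoned that the lone pair of the imine nitrogen next to the migrating carbon could support that carbon in the bridging arrangement, so the cost should be eased somewhat. The forecaster argued that a product with separated charges and no surroundings to steady it should lie above the reactant, so the transition state was expected to be late. What would that mean for the two distances? The breaking bond should be stretched clearly beyond a normal single bond, and the forming bond should be only somewhat beyond one. The forecaster pictured the two distances as kept close to each other by the small ring, with the breaking bond expected to be the longer one.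

Now to the optimised saddle point, where the reacting atoms C6, N7 and O8 do make a ring of three atoms. Take the forming bond to begin with. The calculation finds an N7-C6 distance of 1.55 Å at the transition state, against an N7-C6 distance of 1.52 Å at the product end of the path. The blind forecast of 1.75 Å for N7-C6 at the transition state is 0.20 Å longer than the calculated value. And the bond that is given up? It starts from a C6-O8 distance of 1.37 Å at the reactant end of the path, and the saddle point shows a C6-O8 distance of 1.71 Å at the transition state. On that distance, the forecast of 1.95 Å for C6-O8 is 0.24 Å longer than the calculated value.

How far along is each bond? A word on terms for you: by bond order is meant the Wiberg bond order in the IAO basis, by charge the IAO charge, at B3LYP-D3(BJ)/def2-SVP. In these terms, N7-C6 has covered 81% of the way to its product bond order at the transition state, and C6-O8 has covered 58% of the way to its product bond order. For the pair, on average the two forming and breaking bonds stand at 70% of their change in bond order. As to where the saddle point stands on the path, the blind forecast that the transition state would be late holds: the transition state is late.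

That leaves the height of the climb. Note the convention: energies are given in electronic energy at ωB97M-V/def2-TZVP//B3LYP-D3(BJ)/def2-SVP in the gas phase, unless something else is named, and a barrier is counted from the minimum at the reactant end of the path. The computed path has a barrier of 48.1 kcal/mol in electronic energy above the minimum at the reactant end of the path at ωB97M-V/def2-TZVP//B3LYP-D3(BJ)/def2-SVP in the gas phase. Here is the last comparison for your notes: the blind forecast of 45.0 kcal/mol for the barrier in electronic energy above the minimum at the reactant end of the path at ωB97M-V/def2-TZVP//B3LYP-D3(BJ)/def2-SVP in the gas phase lies 3.1 kcal/mol under the calculated value.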